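`CO[c:7]1o[cH:6][cH:3][cH:9]1.c1coc(C[CH:8]=[O:4])c1`

In the structures as drawn, a methoxy group sits on C7, a furan carbon bonded to the ring oxygen, and C6 is the hydrogen-bearing carbon on the other side of that oxygen. C3 and C9 complete the ring. The aldehyde carbon C8 carries a methylene link to a second furan ring, and O4 is its carbonyl oxygen. The reaction as drawn is `CO[c:7]1o[cH:6][cH:3][cH:9]1.c1coc(C[CH:8]=[O:4])c1>>CO[C@@:7]12O[C@@H:6]([CH:3]=[CH:9]1)[C@H:8](Cc1ccco1)[O:4]2`. Two bonds form, C6-C8 and C7-O4. C8-O4 drops to a single bond, and C3-C9 rises to a double bond. As drawn, from left to right, this step is a hetero-Diels-Alder reaction of a diene with a heterodienophile.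

The forecaster reasoned that the aldehyde was not activated by an electron-withdrawing group. The forecaster reasoned that the furan would have to surrender its ring stabilization. The forecaster concluded that the barrier should stand above that of an ordinary furan reaction with a good partner. The forecaster argued that two new single bonds would replace the carbonyl pi bond and the stabilization of the furan. It thought the oxygens on C7 should add some stabilization, and it judged that the bicyclic framework would cost some. It expected the product to lie below the reactants.

The setting, unless another is named: electronic energy, ωB97M-V/def2-TZVP//B3LYP-D3(BJ)/def2-SVP, the gas phase, with a barrier measured from the separated molecules. The transition state computed for this step is the exo one. The calculation places the saddle point at a 13.3 kcal/mol barrier in electronic energy above the separated molecules at ωB97M-V/def2-TZVP//B3LYP-D3(BJ)/def2-SVP in the gas phase. On the height of this saddle point, the blind forecast of 27.0 kcal/mol for the barrier in electronic energy above the separated molecules at ωB97M-V/def2-TZVP//B3LYP-D3(BJ)/def2-SVP in the gas phase proved 13.7 kcal/mol too high.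

With zero-point energy included, the count comes to a 15.2 kcal/mol barrier in electronic energy with zero-point energy above the separated molecules at ωB97M-V/def2-TZVP//B3LYP-D3(BJ)/def2-SVP in the gas phase. Enthalpy comes next, with a 14.4 kcal/mol barrier in enthalpy above the separated molecules at ωB97M-V/def2-TZVP//B3LYP-D3(BJ)/def2-SVP in the gas phase. The harmonic free energy gives a 28.9 kcal/mol barrier in free energy (harmonic, 1 atm) above the separated molecules at ωB97M-V/def2-TZVP//B3LYP-D3(BJ)/def2-SVP in the gas phase. The treatment of low modes after Grimme assigns each vibration an entropy between that of a harmonic oscillator and that of a free rotor, closer to the rotor the softer the vibration, while zero-point energy and enthalpy stay harmonic. This treatment yields a 29.5 kcal/mol barrier in free energy (low modes after Grimme, 1 atm) above the separated molecules at ωB97M-V/def2-TZVP//B3LYP-D3(BJ)/def2-SVP in the gas phase. A change of standard state brings a 27.0 kcal/mol barrier in free energy (harmonic, 1 M) above the separated molecules at ωB97M-V/def2-TZVP//B3LYP-D3(BJ)/def2-SVP in the gas phase. The Grimme counterpart is a 27.6 kcal/mol barrier in free energy (low modes after Grimme, 1 M) above the separated molecules at ωB97M-V/def2-TZVP//B3LYP-D3(BJ)/def2-SVP in the gas phase.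

The count can also start from the complex that the two partners form at the reactant end of the path. From there the saddle point stands at a 17.9 kcal/mol barrier in electronic energy above the complex of the two partners at ωB97M-V/def2-TZVP//B3LYP-D3(BJ)/def2-SVP in the gas phase. The same complex, in free energy, gives a 22.7 kcal/mol barrier in free energy (harmonic, 1 M) above the complex of the two partners at ωB97M-V/def2-TZVP//B3LYP-D3(BJ)/def2-SVP in the gas phase.

The step ends with a -8.5 kcal/mol reaction energy in electronic energy between the separate, relaxed molecules of the two sides at ωB97M-V/def2-TZVP//B3LYP-D3(BJ)/def2-SVP in the gas phase. The blind forecast of -8.0 kcal/mol for the reaction energy in electronic energy between the separate, relaxed molecules of the two sides at ωB97M-V/def2-TZVP//B3LYP-D3(BJ)/def2-SVP in the gas phase proved 0.5 kcal/mol too high, which counts as a hit. The path has a -3.9 kcal/mol reaction energy in electronic energy between the minima at the two ends of the path at ωB97M-V/def2-TZVP//B3LYP-D3(BJ)/def2-SVP in the gas phase. The same two minima show a 3.4 kcal/mol reaction energy in electronic energy between the minima at the two ends of the path at B3LYP-D3(BJ)/def2-SVP in the gas phase.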